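The forecaster could see the drawn structures, the list of bonds that change, the level and the medium, and it could see none of the calculated numbers. The step as drawn is `N1[C@@H:1]([C:2]#[N:6])[C@H:9]1[CH3:4]>>N1[CH:1]=[C:2]=[N:6][CH2:4][CH2:9]1`. The left side is a three-membered ring of one nitrogen, C1 and C9. C1 carries the cyano group, built from C2 and N6, and C9 carries a methyl group, with C4 as its carbon and H4 as one of its hydrogens. Two bonds break and two form in this one step. C9-C1 breaks, and the three-membered ring opens. C4-H4 breaks and C9-H4 forms, which moves H4 from the methyl carbon onto C9. C4-N6 forms, and a new six-membered ring closes through the ring nitrogen, C1, C2, N6, C4 and C9. C1-C2 rises to a double bond and C2-N6 drops to a double bond. The product `[C:2]1=[CH:1]N[CH2:9][CH2:4][N:6]=1` holds C1, C2 and N6 as a cumulated chain inside that ring.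

The forecaster judged that nothing in these structures would set the step up well. It reasoned that a hydrogen shift between two carbons would have no heteroatom to help it. The cyano nitrogen should be a poor nucleophile toward a saturated methyl carbon. The nitrile would also have to bend strongly before C4 could reach it. Opening the three-membered ring should help somewhat, but the cumulated unit in the new ring would take that gain back. The forecaster concluded that the step would run uphill. It reasoned that an uphill step should have a transition state close to the product, and it judged that transition state to be late. The forecaster pictured C9-C1 largely broken there and C4-N6 on its way to forming. The forecaster guessed a length for each of these two bonds, with C9-C1 a little the longer. It guessed a barrier as well from the number of bonds changing at once, the lack of any activating group and the uphill product.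

Unless something else is named, an energy here is an electronic energy at ωB97M-V/def2-TZVP on geometries from B3LYP-D3(BJ)/def2-SVP in the gas phase, and a barrier is counted from the minimum at the reactant end of the path. The calculation arrives at a barrier in electronic energy above the minimum at the reactant end of the path at ωB97M-V/def2-TZVP//B3LYP-D3(BJ)/def2-SVP in the gas phase that comes to 90.7 kcal/mol. The blind forecast of 90.0 kcal/mol for the barrier in electronic energy above the minimum at the reactant end of the path at ωB97M-V/def2-TZVP//B3LYP-D3(BJ)/def2-SVP in the gas phase lies 0.7 kcal/mol under the calculated value and counts as a hit. The balance of the whole step is a 38.1 kcal/mol reaction energy in electronic energy between the minima at the two ends of the path at ωB97M-V/def2-TZVP//B3LYP-D3(BJ)/def2-SVP in the gas phase.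

The saddle point itself has a single imaginary frequency of 1092i cm-1. Of the stretching of the four forming and breaking bonds in the imaginary mode, C4-H4 makes up 70%, and of the stretching of the four forming and breaking bonds in the imaginary mode, C9-H4 makes up 25%. Of the stretching of the four forming and breaking bonds in the imaginary mode, C9-C1 makes up 3%, and of the stretching of the four forming and breaking bonds in the imaginary mode, C4-N6 makes up 2%.

Now the geometry. The ring opening starts from a C9-C1 distance of 1.50 Å at the reactant end of the path and reaches a C9-C1 distance of 2.17 Å at the transition state. The forecast of 2.15 Å for C9-C1 is 0.02 Å shorter than the calculated value and counts as a hit. The closure of the new ring ends at a C4-N6 distance of 1.49 Å at the product end of the path, with a C4-N6 distance of 2.73 Å at the transition state on the way there. The forecast of 2.05 Å for C4-N6 is 0.68 Å shorter than the calculated value. H4 starts with a C4-H4 distance of 1.10 Å at the reactant end of the path and ends with a C9-H4 distance of 1.10 Å at the product end of the path. In between, the hydrogen sits at a C4-H4 distance of 1.48 Å at the transition state and a C9-H4 distance of 1.24 Å.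

Lengths alone give a chemist only part of the story, and electron counts give the rest. The bond orders are of Wiberg's kind, in the IAO basis and the charges are IAO charges, at B3LYP-D3(BJ)/def2-SVP. Among the breaking bonds, the bond order of C4-H4 at the transition state, 0.35, is larger than that of C9-C1, 0.21. Among the forming bonds, the bond order of C9-H4 at the transition state, 0.56, is larger than that of C4-N6, 0.17. The old cyano unit and its neighbour show a C2-N6 bond order of 2.59 at the transition state and a C1-C2 bond order of 1.31. H4 carries a charge of 0.14 e on H4 at the reactant end of the path and a charge of 0.23 e on H4 at the transition state. C1 carries a charge of -0.08 e on C1 at the reactant end of the path and a charge of -0.25 e on C1 at the transition state.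

Measured against the product, the four bonds stand like this. C9-C1 has covered 78% of the way to its product bond order at the transition state, and C4-H4 has covered 64% of the way to its product bond order. C9-H4 has covered 59% of the way to its product bond order, and C4-N6 has covered 17% of the way to its product bond order. Along the path C9-C1 changes before C4-N6, and along the path C4-N6 lags behind C4-H4. The path runs in two stages through a single transition state, with no minimum between them. The four forming and breaking bonds have made 55% of their change in bond order on average at the transition state. On the look of the transition state, the blind forecast that the transition state would be late does not hold: the transition state is central.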